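A: The forecaster could see the two drawn structures, the list of bonds that change, the level and the medium. It could see no energy, no distance and no bond order from the calculation.

B: What do the structures show?

A: The reactant is `C[C-:6]1O[C:5](N)=[N+:8](C)[C@@H:1]1O`, a ring of five atoms. C6 carries the formal negative charge, a methyl group and the ring oxygen. Its neighbour C1 carries a hydroxyl group and is bonded to N8, which carries the formal positive charge and a methyl group. The product is the open chain `C/[C:6](O/[C:5](N)=[N:8]/C)=[CH:1]\O`, drawn with no formal charges.

B: And the bonds?

A: C1-N8 breaks. C6-C1 rises to a double bond. That opens the ring.

B: How did the forecaster get from there to a barrier?

A: The forecaster reasoned that oxygen and methyl on C6 would not spread the negative charge, so the carbanion should be reactive. The forecaster judged the positively charged N8 to be an excellent leaving group. It reasoned that charge would be cancelled along the way and not created. A shallow barrier was expected on those grounds.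

B: And the look of the transition state?

A: The forecaster expected it to come early, with C1-N8 expected to be only moderately stretched from its starting length.

B: Then start with geometry. How long is the breaking bond?

A: The calculation gives a C1-N8 distance of 1.48 Å at the reactant end of the path and a C1-N8 distance of 1.72 Å at the transition state. On that length, the forecast of 1.95 Å for C1-N8 is 0.23 Å longer than the calculated value.

B: A distance alone says nothing about the electrons. What about bond orders?

A: A word on definitions: the bond orders are of Wiberg's kind, in the IAO basis and the charges are IAO charges, at B3LYP-D3(BJ)/def2-SVP. The saddle point has C1-N8 with a bond order of 0.62 at the transition state, beside C6-C1 with a bond order of 1.17 and C5-N8 with a bond order of 1.43.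

B: How much of the way is that for the breaking bond?

A: By the calculation, C1-N8 stands at 34% of its change in bond order. On the position of the saddle point, the blind forecast that the transition state would be early holds: the transition state is early.

B: Do the charges on the two ends of that bond move?

A: For C1 the calculation gives a charge of 0.16 e on C1 at the reactant end of the path and a charge of 0.19 e on C1 at the transition state. For N8 it gives a charge of -0.17 e on N8 at the reactant end of the path and a charge of -0.25 e on N8 at the transition state.

B: Now the energies. By what convention?

A: For all of them, the level is M06-2X/def2-TZVP//B3LYP-D3(BJ)/def2-SVP in the gas phase and the energies are given in electronic energy, unless something else is named; a barrier is counted from the minimum at the reactant end of the path. For the ring opening as a whole the calculation gives a -35.7 kcal/mol reaction energy in electronic energy between the minima at the two ends of the path at M06-2X/def2-TZVP//B3LYP-D3(BJ)/def2-SVP in the gas phase.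

B: And the climb to the saddle point?

A: The calculation gives a barrier in electronic energy above the minimum at the reactant end of the path at M06-2X/def2-TZVP//B3LYP-D3(BJ)/def2-SVP in the gas phase that comes to 6.1 kcal/mol. On that number, the blind forecast of 6.0 kcal/mol for the barrier in electronic energy above the minimum at the reactant end of the path at M06-2X/def2-TZVP//B3LYP-D3(BJ)/def2-SVP in the gas phase lies 0.1 kcal/mol under the calculated value and counts as a hit.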